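`C[C:2](C)=[S+:6][O-:7].c1cncc(C[C:3]#[CH:1])c1`

Look first at what sits where, class. C2 carries two methyl groups and a double bond to S6, and S6 carries O7, with a formal positive charge on S6 and a formal negative charge on O7. On the other partner, C1 is the alkyne end with its hydrogen, and C3 bears a methylene group that leads to a pyridine ring. Here is the reaction as drawn: `C[C:2](C)=[S+:6][O-:7].c1cncc(C[C:3]#[CH:1])c1>>C[C:2]1(C)[S:6][O:7][C:3](Cc2cccnc2)=[CH:1]1`. The bonds C2-C1 and O7-C3 are the new ones, C2-S6 drops to a single bond, and C1-C3 drops from a triple to a double bond. The product holds a ring of five atoms.

The step drawn here, read from left to right, is a 1,3-dipolar cycloaddition of a sulfine (a thiocarbonyl oxide) to an alkyne.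

What would you expect from the structures alone? The forecaster reasoned that the weak carbon-sulfur pi bond should make the sulfine a reactive dipole. It thought the two methyl groups on C2 should raise the barrier somewhat. The forecaster judged that the alkyne should be unactivated, with a pyridylmethyl group that would neither donate nor withdraw strongly. The forecaster argued that bending the linear triple bond should cost energy too. For the far end of the step, the forecaster reasoned that two pi bonds should give way to two single bonds, one carbon-carbon and one carbon-oxygen, and it expected a strongly exothermic step.

Now you need a convention. What follows is electronic energy at ωB97M-V/def2-TZVP on geometries from B3LYP-D3(BJ)/def2-SVP in the gas phase wherever nothing else is named, with each barrier counted from the separated molecules. So how high is the barrier? The calculation arrives at a barrier in electronic energy above the separated molecules at ωB97M-V/def2-TZVP//B3LYP-D3(BJ)/def2-SVP in the gas phase that comes to 22.7 kcal/mol. The blind forecast of 19.0 kcal/mol for the barrier in electronic energy above the separated molecules at ωB97M-V/def2-TZVP//B3LYP-D3(BJ)/def2-SVP in the gas phase was 3.7 kcal/mol too low.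

That is the bare electronic energy, so what comes next? Zero-point energy brings us to a barrier in electronic energy with zero-point energy above the separated molecules at ωB97M-V/def2-TZVP//B3LYP-D3(BJ)/def2-SVP in the gas phase that comes to 23.5 kcal/mol. And enthalpy? Here you find a barrier in enthalpy above the separated molecules at ωB97M-V/def2-TZVP//B3LYP-D3(BJ)/def2-SVP in the gas phase that comes to 23.0 kcal/mol. The next kind of energy is free energy, with a barrier in free energy (harmonic, 1 atm) above the separated molecules at ωB97M-V/def2-TZVP//B3LYP-D3(BJ)/def2-SVP in the gas phase that comes to 36.1 kcal/mol. Treat the low modes after Grimme and you reach a barrier in free energy (low modes after Grimme, 1 atm) above the separated molecules at ωB97M-V/def2-TZVP//B3LYP-D3(BJ)/def2-SVP in the gas phase that comes to 37.2 kcal/mol.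

The standard state says at which reference a free energy is counted: a fixed concentration of each species for dissolved molecules, a fixed pressure for a gas. On the molar scale, the harmonic treatment gives a barrier in free energy (harmonic, 1 M) above the separated molecules at ωB97M-V/def2-TZVP//B3LYP-D3(BJ)/def2-SVP in the gas phase that comes to 34.2 kcal/mol. The Grimme treatment on that scale gives a barrier in free energy (low modes after Grimme, 1 M) above the separated molecules at ωB97M-V/def2-TZVP//B3LYP-D3(BJ)/def2-SVP in the gas phase that comes to 35.3 kcal/mol.

From where do you count? Another starting point gives a barrier in electronic energy above the complex of the two partners at ωB97M-V/def2-TZVP//B3LYP-D3(BJ)/def2-SVP in the gas phase that comes to 27.6 kcal/mol. The same zero yields a barrier in free energy (low modes after Grimme, 1 M) above the complex of the two partners at ωB97M-V/def2-TZVP//B3LYP-D3(BJ)/def2-SVP in the gas phase that comes to 29.7 kcal/mol.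

You can also compare the two zeros at the level of the geometries. Counted from the complex of the two partners the barrier in electronic energy at B3LYP-D3(BJ)/def2-SVP in the gas phase is 8.1 kcal/mol higher than counted from the separated molecules. The depth of the complex is no sharp number here: in a double-zeta basis close partners borrow each other's basis functions, and that lowers both the complex and the transition state by a few kcal/mol against the separated molecules.

Where does the step lead? The path ends with a reaction energy in electronic energy between the minima at the two ends of the path at ωB97M-V/def2-TZVP//B3LYP-D3(BJ)/def2-SVP in the gas phase that comes to -45.5 kcal/mol. The geometry calculation has a reaction energy in electronic energy between the minima at the two ends of the path at B3LYP-D3(BJ)/def2-SVP in the gas phase that comes to -53.4 kcal/mol. The separate molecules show a reaction energy in electronic energy between the separate, relaxed molecules of the two sides at ωB97M-V/def2-TZVP//B3LYP-D3(BJ)/def2-SVP in the gas phase that comes to -49.9 kcal/mol. The blind forecast of -38.0 kcal/mol for the reaction energy in electronic energy between the separate, relaxed molecules of the two sides at ωB97M-V/def2-TZVP//B3LYP-D3(BJ)/def2-SVP in the gas phase was 11.9 kcal/mol too high.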